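A forecaster working from the drawing has the structures and the list of bonds that change, while every energy, length and charge of the calculation stays hidden. The reaction as drawn is `C[N@H+:5](c1cccc(Cl)c1)[BH3-:9].[CH2:1]=[O:6]>>C[N:5](c1cccc(Cl)c1)[BH2:9].[CH3:1][OH:6]`. As drawn, from left to right, this step is a transfer of two hydrogens from an amine borane to a carbonyl group. Partner A is `[BH3-:9][N@H+:5](C)c1cccc(Cl)c1`, which bears H5, N5, H9 and B9, and partner B is `[CH2:1]=[O:6]`, which bears C1 and O6. In partner A, N5 carries H5, a methyl group and an aryl ring with a chlorine meta to the nitrogen. N5 is also bonded to B9, which carries H9 and two further hydrogens. The drawing gives N5 a formal plus charge and B9 a formal minus charge. Partner B has C1, with its two hydrogens, doubly bonded to O6. Two bonds form, H5-O6 and H9-C1, and two break, H5-N5 and B9-H9. C1-O6 drops to a single bond. H5 thus passes from N5 to O6 and H9 passes from B9 to C1, while N5 and B9 stay bonded in the product that keeps the aryl ring.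

The forecaster reasoned that the aryl ring with its meta chlorine and the methyl group would make the nitrogen lone pair less available, but was mistaken about the methyl group: it is a donor, and only the aryl ring withdraws. The boron should then be less electron rich, and its hydride should be less easily given up. This should raise the barrier for the hydride part. The forecaster argued that the same withdrawal would make H5 more acidic. The proton part should then be easier. The forecaster thought that formaldehyde would temper the overall barrier because it should be the most electrophilic carbonyl. The forecaster weighed these opposing effects and concluded with a definite barrier above the complex of the two partners. The forecaster pictured H9 roughly midway between B9 and C1. The acidic nitrogen should push H5 to a midway position between N5 and O6 as well. The forecaster guessed a length for each of the two forming bonds, H9-C1 and H5-O6. The forecaster concluded that the transition state would be central because both transfers would sit near the midpoint and reactant-like and product-like features would balance.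

Now the calculation. The path has a single stage. Unless something else is named, an energy here is an electronic energy at ωB97M-V/def2-TZVP on geometries from B3LYP-D3(BJ)/def2-SVP in the gas phase and a barrier is counted from the complex of the two partners. For the height of the step, the calculation arrives at a barrier that comes to 12.6 kcal/mol above the complex of the two partners, in electronic energy at ωB97M-V/def2-TZVP//B3LYP-D3(BJ)/def2-SVP in the gas phase. The blind forecast of 21.0 kcal/mol for the barrier in electronic energy above the complex of the two partners at ωB97M-V/def2-TZVP//B3LYP-D3(BJ)/def2-SVP in the gas phase proved 8.4 kcal/mol too high. What the two molecules pay to take up their shapes at the saddle point is a separate question: the electronic distortion energy of partner B at B3LYP-D3(BJ)/def2-SVP in the gas phase, 11.6 kcal/mol, is smaller than that of partner A, 17.3 kcal/mol. Set beside this cost stands an electronic interaction energy of -33.9 kcal/mol between the two distorted partners at the transition state at B3LYP-D3(BJ)/def2-SVP in the gas phase. The whole step closes with a -23.4 kcal/mol reaction energy between the minima at the two ends of the path, in electronic energy at ωB97M-V/def2-TZVP//B3LYP-D3(BJ)/def2-SVP in the gas phase.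

The geometry comes next, beginning with the contact between the travelling H9 and the carbonyl carbon. The optimised structure has an H9-C1 distance of 1.40 Å at the transition state. The forecast of 1.45 Å for H9-C1 proved 0.05 Å too long, which counts as a hit. The finished bond comes to an H9-C1 distance of 1.11 Å at the product end of the path. On the oxygen, the saddle point shows an H5-O6 distance of 1.41 Å at the transition state. The forecast of 1.40 Å for H5-O6 proved 0.01 Å too short, which counts as a hit. The path ends there with an H5-O6 distance of 0.97 Å at the product end of the path. Partner A opens the path with an H5-N5 distance of 1.03 Å at the reactant end of the path and a B9-H9 distance of 1.23 Å. The same two bonds then stand at an H5-N5 distance of 1.12 Å at the transition state and a B9-H9 distance of 1.37 Å.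

The look of the transition state is the remaining question, and it needs charges and bond orders. Charges are IAO charges and bond orders are Wiberg bond orders in the IAO basis, at B3LYP-D3(BJ)/def2-SVP. Charge shifts between the two molecules on the way up: partner A has given up 0.27 e of charge at the transition state, and partner B has taken up 0.27 e of charge at the transition state. On the carbonyl oxygen the path begins with -0.36 e on O6 at the reactant end of the path and arrives at -0.54 e on O6 at the transition state. The carbonyl carbon goes from 0.16 e on C1 at the reactant end of the path to 0.05 e on C1 at the transition state. In the forming pair, the bond order of H9-C1 at the transition state, 0.42, is larger than that of H5-O6, 0.26. In the breaking pair, the bond order of H5-N5 at the transition state, 0.62, is larger than that of B9-H9, 0.53. The carbonyl link and the link between boron and nitrogen come out with a C1-O6 bond order of 1.41 at the transition state and a B9-N5 bond order of 0.86. For the hydrogen H9, H9-C1 has made 44% of its change in bond order, and B9-H9 has made 46% of its change in bond order. For the hydrogen H5, H5-O6 has made 24% of its change in bond order, and H5-N5 has made 24% of its change in bond order. Along the path H5-O6 and H5-N5 change together. On average the four forming and breaking bonds stand at 35% of their change in bond order at the transition state. The blind forecast that the transition state would be central does not hold: the transition state is early.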